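`C/[CH:9]=[C:8](\O)C[C:1](N)=[O:4]`

Notes to self on the enol amide fork. Start from the drawing: `C/[CH:9]=[C:8](\O)[CH2:6][C:1](N)=O`. C8 and C9 share the enol double bond. C8 carries the hydroxyl group, C9 carries a methyl group and one hydrogen. The methylene C6 sits between C8 and the amide carbon C1, and C1 bears the amino group and the carbonyl oxygen O4. Both reacting ends hang on one short tether of three carbons.

Two ways on from here. Path 2 is `C/[CH:9]=[C:8](\O)[CH2:6][C:1](N)=O>>C[CH:9]1[C:8](O)([C:1](N)=O)[CH2:6]1`. C6-C9 forms, C1-C8 forms, C6-C1 breaks, and C8-C9 drops to a single bond. The amide group moves from C6 to C8, and the product `CC1CC1(O)C(N)=O` has one three-membered ring with hydroxyl and amide on the same carbon. Path 1 is `C/[CH:9]=[C:8](\O)C[C:1](N)=[O:4]>>C[CH:9]1[O:4][C:1]2(N)C[C:8]21O`. C1-C8 forms and C9-O4 forms, while C8-C9 drops to a single bond and C1-O4 drops to a single bond. The product `C[CH:9]1[O:4][C:1]2(N)C[C:8]12O` has a three-membered ring and a four-membered ring that share the C1-C8 edge. In each path the reacting atoms form a ring of four at the saddle point.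

What would one say from the structures alone? The forecaster reasoned that path 1 has to close two small rings at once over a very short tether. It reasoned that the burden of the fused product would be felt already at the saddle point. For path 2 the forecaster argued that only one small ring is made, and that the hydroxyl on C8 and the carbonyl on C1 could stabilise the electron shift at the migrating carbon. Both barriers were expected to be large. The forecaster expected that path 2 would have the clearly lower one.

Convention for everything below: barriers are counted from the minimum at the reactant end of the path; unless something else is named they are given in electronic energy, in the gas phase, at ωB97M-V/def2-TZVP//B3LYP-D3(BJ)/def2-SVP. On which barrier lies below the other: the blind forecast that path 2 would have the lower barrier does not hold: the barrier in electronic energy above the minimum at the reactant end of the path at ωB97M-V/def2-TZVP//B3LYP-D3(BJ)/def2-SVP in the gas phase on path 1, 77.7 kcal/mol, is lower than that on path 2, 81.1 kcal/mol. The blind forecast of 12.0 kcal/mol for the gap by which path 2 would lie below the other, both barriers taken in electronic energy above the minimum at the reactant end of the path at ωB97M-V/def2-TZVP//B3LYP-D3(BJ)/def2-SVP in the gas phase, came out 15.4 kcal/mol too large.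

Now each saddle point in turn; for the progress figures, the bond orders are of Wiberg's kind, in the IAO basis, at B3LYP-D3(BJ)/def2-SVP.

Path 2. The optimised saddle point shows 2.15 Å for C6-C9 and 1.63 Å for C1-C8 and 1.54 Å for C6-C1 at the transition state of path 2. In terms of bond order, C1-C8 has made 73% of its change in bond order, and C6-C9 has made 40% of its change in bond order. For the bond that has to go, C6-C1 has made 8% of its change in bond order. As for the sequence, at the transition state of path 2, C1-C8 is further along than C6-C9, and C6-C9 is further along than C6-C1 at the transition state of path 2. Overall, the transition state of path 2 is central.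

Path 1. Here the geometry has 2.17 Å for C1-C8 and 1.54 Å for C9-O4 at the transition state of path 1. For the ring closure through oxygen, C9-O4 has made 85% of its change in bond order; for the carbon-carbon closure, C1-C8 has made 38% of its change in bond order. C9-O4 is further along than C1-C8 at the transition state of path 1. On where it sits along the path, the transition state of path 1 is late.

Worth keeping next to the barriers are the product sides: the reaction energy in electronic energy between the minima at the two ends of the path at ωB97M-V/def2-TZVP//B3LYP-D3(BJ)/def2-SVP in the gas phase on path 2, 3.8 kcal/mol, is lower than that on path 1, 46.4 kcal/mol.

At the geometry's own level, the calculation finds a barrier on path 2 of 83.8 kcal/mol in electronic energy above the minimum at the reactant end of the path at B3LYP-D3(BJ)/def2-SVP in the gas phase. The other saddle point comes to a barrier on path 1 of 78.3 kcal/mol in electronic energy above the minimum at the reactant end of the path at B3LYP-D3(BJ)/def2-SVP in the gas phase.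

Bottom line for the fork: the barrier in electronic energy above the minimum at the reactant end of the path at ωB97M-V/def2-TZVP//B3LYP-D3(BJ)/def2-SVP in the gas phase of path 2 lies 3.4 kcal/mol above that of path 1, and path 1 is favoured over path 2, of the paths computed.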